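Let us begin with the bonds in `C[C:1]([C-:5](C#N)[N+:2](c1cccc([N+](=O)[O-])c1)=[CH2:8])=[O:9]>>C[C:1]1=[C:5](C#N)[N:2](c2cccc([N+](=O)[O-])c2)[CH2:8][O:9]1`: C8-O9 has to be made, and no bond has to be broken outright. The step drawn here, read from left to right, is a ring closure of an acyl azomethine ylide to a 4-oxazoline. Now look at what the drawing asks of the other atoms. O9 is the oxygen of the acetyl group on C1, and C8 is the methylene end on N2, which also bears the nitrophenyl ring. C5 carries the cyano group and the formal negative charge, and N2 carries the formal positive charge. In the product, C5-C1 rises to a double bond, N2-C8 drops to a single bond and C1-O9 drops to a single bond. The formal charges on C5 and N2 are gone. The new ring of the product has five atoms: C1, C5, N2, C8 and O9.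

We have the saddle point and the minima on both sides, optimised at B3LYP-D3(BJ)/def2-SVP, and every other level we bring in is a single point on those geometries. How high is the barrier to this closure? How much energy does the step release? And how far does each number differ from one level to the next?

Unless something else is named, an energy here is an electronic energy at B3LYP-D3(BJ)/def2-SVP in the gas phase and a barrier is counted from the reactant at its lowest located minimum. For the closure at C8-O9 the calculation finds a barrier of 5.2 kcal/mol in electronic energy above the reactant at its lowest located minimum at B3LYP-D3(BJ)/def2-SVP in the gas phase. The step as a whole comes to a reaction energy of -11.3 kcal/mol in electronic energy between the reactant and the product, each at its lowest located minimum at B3LYP-D3(BJ)/def2-SVP in the gas phase.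

Now the other levels, taken in the order their names suggest. We keep the basis set and leave the dispersion term out. Here we have a barrier of 5.1 kcal/mol in electronic energy above the reactant at its lowest located minimum at B3LYP/def2-SVP//B3LYP-D3(BJ)/def2-SVP in the gas phase. Beside it we write a reaction energy of -12.5 kcal/mol in electronic energy between the reactant and the product, each at its lowest located minimum at B3LYP/def2-SVP//B3LYP-D3(BJ)/def2-SVP in the gas phase. Set against B3LYP-D3(BJ)/def2-SVP, B3LYP/def2-SVP//B3LYP-D3(BJ)/def2-SVP moves the barrier, counted from the reactant at its lowest located minimum, by 0.1 kcal/mol: the two values count as about the same; both barriers are in electronic energy in the gas phase.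

Next we restore the dispersion term and change the basis set. The closure now comes out at a barrier of 4.5 kcal/mol in electronic energy above the reactant at its lowest located minimum at B3LYP-D3(BJ)/6-31G(d)//B3LYP-D3(BJ)/def2-SVP in the gas phase. For the whole step we write down a reaction energy of -10.7 kcal/mol in electronic energy between the reactant and the product, each at its lowest located minimum at B3LYP-D3(BJ)/6-31G(d)//B3LYP-D3(BJ)/def2-SVP in the gas phase. Set against B3LYP-D3(BJ)/def2-SVP, B3LYP-D3(BJ)/6-31G(d)//B3LYP-D3(BJ)/def2-SVP moves the barrier, counted from the reactant at its lowest located minimum, by 0.7 kcal/mol: the two values count as about the same; both barriers are in electronic energy in the gas phase.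

We go back to the basis set of the geometry's level and write a different functional. On the board goes a barrier of 4.9 kcal/mol in electronic energy above the reactant at its lowest located minimum at ωB97X-D/def2-SVP//B3LYP-D3(BJ)/def2-SVP in the gas phase. Beside it stands a reaction energy of -15.4 kcal/mol in electronic energy between the reactant and the product, each at its lowest located minimum at ωB97X-D/def2-SVP//B3LYP-D3(BJ)/def2-SVP in the gas phase. Set against B3LYP-D3(BJ)/def2-SVP, ωB97X-D/def2-SVP//B3LYP-D3(BJ)/def2-SVP moves the barrier, counted from the reactant at its lowest located minimum, by 0.3 kcal/mol: the two values count as about the same; both barriers are in electronic energy in the gas phase.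

Then comes a basis set we have yet to use, with two further functionals. The calculation has a barrier of 6.1 kcal/mol in electronic energy above the reactant at its lowest located minimum at M06-2X/def2-TZVP//B3LYP-D3(BJ)/def2-SVP in the gas phase. The step as a whole is worth a reaction energy of -14.6 kcal/mol in electronic energy between the reactant and the product, each at its lowest located minimum at M06-2X/def2-TZVP//B3LYP-D3(BJ)/def2-SVP in the gas phase. Set against B3LYP-D3(BJ)/def2-SVP, M06-2X/def2-TZVP//B3LYP-D3(BJ)/def2-SVP moves the barrier, counted from the reactant at its lowest located minimum, by 0.9 kcal/mol: the two values count as about the same; both barriers are in electronic energy in the gas phase. The last entry on our board is a barrier of 4.1 kcal/mol in electronic energy above the reactant at its lowest located minimum at ωB97M-V/def2-TZVP//B3LYP-D3(BJ)/def2-SVP in the gas phase. Next to it we write a reaction energy of -13.8 kcal/mol in electronic energy between the reactant and the product, each at its lowest located minimum at ωB97M-V/def2-TZVP//B3LYP-D3(BJ)/def2-SVP in the gas phase.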